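Which bonds have to be made and broken in `C[C:5]1(C)[CH:6]=[CH:8][C:4](C(F)(F)F)=[CH:2][S:1]1>>C[C:5](C)=[CH:6]/[CH:8]=[C:4](/C(F)(F)F)[CH:2]=[S:1]`? S1-C5 is the one bond that breaks, and no new bond forms between atoms that were apart in the reactant. The reactant is a six-membered ring of S1, C2, C4, C8, C6 and C5, with two methyl groups on C5 and the trifluoromethyl group on C4. Once S1-C5 has gone, the drawn double bonds have moved along the chain. S1-C2 rises to a double bond, C5-C6 rises to a double bond and C8-C4 rises to a double bond, while C6-C8 drops to a single bond and C4-C2 drops to a single bond.

As drawn, from left to right, this step is a six-electron ring opening of a 2H-thiopyran, in which the bond from sulfur to the saturated ring carbon breaks, to an open-chain thiocarbonyl compound with a cis middle double bond.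

Where does the energy of this step come from? The saddle point and the minima on both sides were optimised at B3LYP-D3(BJ)/def2-SVP in the gas phase. Every other level in this text is a single point on those geometries: the structures stay as they are, and only the energy is taken anew. That leaves some questions open. How high is the barrier at the level of the geometries? What does each of the other levels give for the same structures? And how far does each of those values stand from the first one?

The level is B3LYP-D3(BJ)/def2-SVP in the gas phase, the energies are given in electronic energy and a barrier is counted from the reactant at its lowest located minimum, unless something else is named. This step has a barrier that comes to 24.1 kcal/mol above the reactant at its lowest located minimum, in electronic energy at B3LYP-D3(BJ)/def2-SVP in the gas phase.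

What, then, do the four single-point levels give? The first of them yields a barrier that comes to 23.4 kcal/mol above the reactant at its lowest located minimum, in electronic energy at B3LYP-D3(BJ)/6-31G(d)//B3LYP-D3(BJ)/def2-SVP in the gas phase. The second yields a barrier that comes to 30.0 kcal/mol above the reactant at its lowest located minimum, in electronic energy at M06-2X/6-31G(d)//B3LYP-D3(BJ)/def2-SVP in the gas phase. Third in line stands a barrier that comes to 29.6 kcal/mol above the reactant at its lowest located minimum, in electronic energy at ωB97X-D/6-311+G(d,p)//B3LYP-D3(BJ)/def2-SVP in the gas phase. The fourth yields a barrier that comes to 32.3 kcal/mol above the reactant at its lowest located minimum, in electronic energy at ωB97M-V/def2-TZVP//B3LYP-D3(BJ)/def2-SVP in the gas phase.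

The same minima also settle the other end of the path: how does the product `CC(C)=C/C=C(\C=S)C(F)(F)F` stand against the reactant `CC1(C)C=CC(C(F)(F)F)=CS1`? The answer starts with a reaction energy of 14.4 kcal/mol between the reactant and the product, each at its lowest located minimum, in electronic energy at B3LYP-D3(BJ)/def2-SVP in the gas phase. The single points, in the same order, then give a reaction energy of 13.1 kcal/mol between the reactant and the product, each at its lowest located minimum, in electronic energy at B3LYP-D3(BJ)/6-31G(d)//B3LYP-D3(BJ)/def2-SVP in the gas phase and a reaction energy of 18.8 kcal/mol between the reactant and the product, each at its lowest located minimum, in electronic energy at M06-2X/6-31G(d)//B3LYP-D3(BJ)/def2-SVP in the gas phase. The remaining two give a reaction energy of 18.1 kcal/mol between the reactant and the product, each at its lowest located minimum, in electronic energy at ωB97X-D/6-311+G(d,p)//B3LYP-D3(BJ)/def2-SVP in the gas phase and a reaction energy of 21.2 kcal/mol between the reactant and the product, each at its lowest located minimum, in electronic energy at ωB97M-V/def2-TZVP//B3LYP-D3(BJ)/def2-SVP in the gas phase.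

That leaves the last question, how far each single-point barrier stands from the barrier at the level of the geometries. Taking the single points in the order used above, set against B3LYP-D3(BJ)/def2-SVP, B3LYP-D3(BJ)/6-31G(d)//B3LYP-D3(BJ)/def2-SVP moves the barrier, counted from the reactant at its lowest located minimum, by 0.7 kcal/mol: the two values count as about the same; both barriers are in electronic energy in the gas phase. For the second single point, set against B3LYP-D3(BJ)/def2-SVP, M06-2X/6-31G(d)//B3LYP-D3(BJ)/def2-SVP raises the barrier, counted from the reactant at its lowest located minimum, by 5.9 kcal/mol; both barriers are in electronic energy in the gas phase. For the third, set against B3LYP-D3(BJ)/def2-SVP, ωB97X-D/6-311+G(d,p)//B3LYP-D3(BJ)/def2-SVP raises the barrier, counted from the reactant at its lowest located minimum, by 5.5 kcal/mol; both barriers are in electronic energy in the gas phase. And for the fourth, set against B3LYP-D3(BJ)/def2-SVP, ωB97M-V/def2-TZVP//B3LYP-D3(BJ)/def2-SVP raises the barrier, counted from the reactant at its lowest located minimum, by 8.2 kcal/mol; both barriers are in electronic energy in the gas phase.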